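Two molecules stand at the start: `C[N-:7][N+:1]#[C:3]C(F)(F)F.CC(C)C[CH:4]=[CH2:5]>>CC(C)C[C@@H:4]1[C:3](C(F)(F)F)=[N:1][N:7](C)[CH2:5]1`. On seeing the structures the forecaster thought of the straight axis through C3, N1 and N7, which would have to bend on the way to the transition state. The step drawn here, read from left to right, is a 1,3-dipolar cycloaddition of a nitrile imine to an alkene. Partner A is `C[N-:7][N+:1]#[C:3]C(F)(F)F`, which bears N1, C3 and N7, and partner B is `[CH2:5]=[CH:4]CC(C)C`, which bears C4 and C5.

The drawing fixes the connectivity. In partner A, C3 carries the trifluoromethyl group and is joined by a triple bond to N1, which bears a formal positive charge, while N7 carries a methyl group and a formal negative charge. In partner B, C4 carries the isobutyl group and C5 is a methylene end, joined to C4 by a double bond. Two bonds form, C3-C4 and N7-C5, and they close a five-membered ring of C3, C4, C5, N7 and N1. C4-C5 drops to a single bond, and C3-N1 is drawn double in the product.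

The forecaster expected N7-C5 to be the shorter of the two new bonds at the transition state, because N7 would be the easier end to reach and the terminal C5 would be the more accessible carbon. It reasoned that C3-C4 would be the longer one because that bond would join two substituted centres. The forecaster judged that a nitrile imine would be a reactive dipole and that an unactivated alkene would be a willing partner. It reasoned that the cyclization would lose entropy and that this would weigh on the barrier in free energy. The forecaster expected a strongly exergonic step, and it concluded that the transition state would come early on the path.

In the calculation, the path has a single stage. The opening question is where the new bonds stand. The computed path ends with C3-C4 at 1.52 Å at the product end of the path and passes through C3-C4 at 2.35 Å at the transition state. The forecast of 2.40 Å for C3-C4 turned out 0.05 Å too long, which counts as a hit. For the nitrogen end, the optimised structures have N7-C5 at 1.47 Å at the product end of the path and N7-C5 at 2.45 Å at the transition state. The forecast of 2.22 Å for N7-C5 turned out 0.23 Å too short. The guess that N7-C5 would be the shorter new bond at the transition state did not hold: it is longer than C3-C4.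

Lengths alone leave open how much bonding has developed. The bond orders are of Wiberg's kind, in the IAO basis and the charges are IAO charges, at B3LYP-D3(BJ)/def2-SVP. Across the new bonds, the bond order of C3-C4 at the transition state, 0.23, and that of N7-C5, 0.20, are about the same. The three bonds of the starting partners that end up in the ring stand at a bond order of 2.00 for C3-N1 at the transition state, a bond order of 1.70 for C4-C5 and a bond order of 1.53 for N7-N1. How far has the step come? On average the two forming bonds stand at 22% of their change in bond order. The blind forecast that the transition state would be early holds: the transition state is early.

The charges come next, atom by atom. At C3 the computed charges are a charge of -0.14 e on C3 at the reactant end of the path and a charge of -0.08 e on C3 at the transition state. At N7 they are a charge of -0.19 e on N7 at the reactant end of the path and a charge of -0.17 e on N7 at the transition state. As wholes, the partners carry a net charge of -0.02 e on partner A at the transition state and a net charge of 0.02 e on partner B at the transition state.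

The remaining matter is energy. Energies are given in free energy (low modes after Grimme, 1 atm) at ωB97M-V/def2-TZVP//B3LYP-D3(BJ)/def2-SVP in the gas phase and a barrier is counted from the separated molecules, unless something else is named. Partner A has the HOMO of partner A at -7.0 eV at B3LYP-D3(BJ)/def2-SVP and the LUMO of partner A at -1.5 eV at B3LYP-D3(BJ)/def2-SVP. Partner B has the HOMO of partner B at -7.0 eV at B3LYP-D3(BJ)/def2-SVP and the LUMO of partner B at 0.3 eV at B3LYP-D3(BJ)/def2-SVP. Across the two partners, the gap from the HOMO of partner B to the LUMO of partner A at B3LYP-D3(BJ)/def2-SVP, 5.5 eV, is smaller than the gap from the HOMO of partner A to the LUMO of partner B at B3LYP-D3(BJ)/def2-SVP, 7.3 eV. For the step as a whole, the calculation gives a -53.9 kcal/mol reaction energy at ωB97M-V/def2-TZVP//B3LYP-D3(BJ)/def2-SVP in the gas phase, in free energy (low modes after Grimme, 1 atm), between the separate, relaxed molecules of the two sides. To reach the transition state each partner must change shape, and the electronic distortion energy of partner A at B3LYP-D3(BJ)/def2-SVP in the gas phase, 10.6 kcal/mol, is larger than that of partner B, 3.7 kcal/mol. The 10.6 kcal/mol of electronic energy to distort partner A, the 3.7 kcal/mol of electronic energy to distort partner B and the electronic interaction energy of -12.2 kcal/mol between them add up to the barrier of 2.1 kcal/mol in electronic energy above the separated molecules at B3LYP-D3(BJ)/def2-SVP in the gas phase. Counted in free energy, the step has a barrier of 22.5 kcal/mol at ωB97M-V/def2-TZVP//B3LYP-D3(BJ)/def2-SVP in the gas phase, in free energy (low modes after Grimme, 1 atm), above the separated molecules. The blind forecast of 24.0 kcal/mol for the barrier in free energy (low modes after Grimme, 1 atm) above the separated molecules at ωB97M-V/def2-TZVP//B3LYP-D3(BJ)/def2-SVP in the gas phase turned out 1.5 kcal/mol too high, which counts as a hit.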